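`Clc1ccc([N:9]=[N+:7]=[N-:5])cc1.COC[CH:2]=[CH2:8]>>COC[C@@H:2]1[N:5]=[N:7][N:9](c2ccc(Cl)cc2)[CH2:8]1`

`CC(C)(C)[N:9]=[N+:7]=[N-:5].COC[CH:2]=[CH2:8]>>COC[C@H:2]1[N:5]=[N:7][N:9](C(C)(C)C)[CH2:8]1`

Taken from left to right as drawn, each of the two reactions is a 1,3-dipolar cycloaddition of an azide to an alkene.

The 4-chlorophenyl member and the tert-butyl member have one alkene in common: a methoxymethyl group on C2, and C2 doubly bonded to the methylene carbon C8. Both also have a chain of three nitrogen atoms, N9, N7 and N5, in which N9 holds the group, N7 bears a formal positive charge and N5 a formal negative charge. The left-hand side of each member shows two separate molecules, the azide and the alkene. The right-hand side of each shows one neutral molecule with a five-membered ring of the atoms C2, N5, N7, N9 and C8. Two bonds form in both members: N9-C8 and N5-C2. C8-C2 drops to a single bond. N9-N7 also drops to a single bond. The formal charges on N7 and N5 are absent from the right-hand side. The group that is changed is the one on N9: a 4-chlorophenyl group in the 4-chlorophenyl member, a tert-butyl group in the tert-butyl member. On the left-hand side it sits on the azide end N9, an atom whose bonds change. On the right-hand side it sits on the ring atom N9, directly on the atom that carries the new bond N9-C8.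

A difference of 1.0 kcal/mol or less is too close to call; above that, the lower reaction energy is the more negative or less positive one; only the medium changes; the reaction energies stay electronic and at B3LYP-D3(BJ)/def2-SVP; a reaction energy is, for both members, the difference between the separate, relaxed molecules of the two sides, left-hand side subtracted from right-hand side; structures are not part of the comparison: reactants and products are the gas-phase ones in both media. The 4-chlorophenyl member's reaction energy in the gas phase amounts to -31.2 kcal/mol, the tert-butyl member's to -28.3 kcal/mol; the two differ by 2.9 kcal/mol, with the 4-chlorophenyl member the lower. The 4-chlorophenyl member has a reaction energy of -31.8 kcal/mol in a conductor-like polarizable continuum model of toluene, the tert-butyl member one of -28.7 kcal/mol; the 4-chlorophenyl member's reaction energy is the lower of the two, by 3.1 kcal/mol. The difference, the tert-butyl member's reaction energy less the 4-chlorophenyl member's, is what a formal exchange would cost or give: the tert-butyl member's reaction forwards together with the 4-chlorophenyl member's backwards. As the medium changes, the 4-chlorophenyl member's reaction energy shifts by -0.6 kcal/mol, the tert-butyl member's by -0.4 kcal/mol; the difference was +2.9 kcal/mol and becomes +3.1 kcal/mol: a change of 0.2 kcal/mol. From 758 reactions of this class 837 pairs were formed and counted: one reaction energy shifts by 0.5 kcal/mol and a pair's difference by 0.3 kcal/mol (median sizes); in eight pairs out of ten the difference changes by 0.7 kcal/mol at most; 574 pairs can be ranked in the gas phase, and in the conductor-like model of toluene the ranking is unchanged in 541, reversed in none and lost, as too close, in 33; the pairs counted for the class include this pair. Looking ahead to the next pair of this class, the difference in the conductor-like model of toluene can be put equal to the one in the gas phase, a rule that is off by 0.7 kcal/mol or less eight times out of ten; in 541 of the 574 ranked pairs the lower member stays the same; single reaction energies are shifted more, but less than twice as much: 0.5 kcal/mol against 0.3 kcal/mol in the median; the accuracy of the continuum model is not what these counts test. Held against that rule, this pair's difference changes by 0.2 kcal/mol, within the rule's 0.7 kcal/mol; the ranking is the same both times: the 4-chlorophenyl member lies lower in the gas phase and in the conductor-like model of toluene.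

How often such an estimate holds was counted on some computed cases of the class; for further cases it may hold less often.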